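`c1ccc([C:7]([CH:6]=[C:5]=[O:10])=[O:3])cc1.CO[C:2]#[CH:9]>>CO[c:2]1[o:3][c:7](-c2ccccc2)[cH:6][c:5](=[O:10])[cH:9]1`

`c1ccc([C:7]([CH:6]=[C:5]=[O:10])=[O:3])cc1.CS[C:2]#[CH:9]>>CS[c:2]1[o:3][c:7](-c2ccccc2)[cH:6][c:5](=[O:10])[cH:9]1`

The two reactions shown share their class: either one, taken from left to right as drawn, is a [4+2] cycloaddition of an alpha-oxoketene with an alkyne to a 4H-pyran-4-one.

Same in both reactions: the alpha-oxoketene on the left, `c1ccc([C:7]([CH:6]=[C:5]=[O:10])=[O:3])cc1`, with its phenyl group on C7, O3 double-bonded to C7, and the chain running on through C6 to C5, which carries O10. Its partner on the left is a terminal alkyne, with C9 bearing the hydrogen and C2 bearing the group that varies: `CO[C:2]#[CH:9]` in the methoxy member, `CS[C:2]#[CH:9]` in the methylthio member.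

Each right-hand side is one molecule: `CO[c:2]1[o:3][c:7](-c2ccccc2)[cH:6][c:5](=[O:10])[cH:9]1` for the methoxy member, `CS[c:2]1[o:3][c:7](-c2ccccc2)[cH:6][c:5](=[O:10])[cH:9]1` for the methylthio member. That molecule holds a six-membered ring of five carbons and one oxygen.

Bond changes, once for both members: O3-C2 forms, and C5-C9 forms. These two new bonds close the ring, which runs O3, C2, C9, C5, C6, C7 and back to O3. No pair of atoms loses its connection outright. With the ring written in localised bonds, O3-C7 drops to a single bond, C6-C5 drops to a single bond, C7-C6 rises to a double bond, and C2-C9 goes from triple to double.

The one changed group is methoxy in one member and methylthio in the other, attached through its oxygen or its sulfur. On both sides it sits directly on C2, an atom whose bonds change, and next to C9 and, on the right, O3.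

Lower means more negative or less positive, and a lower member is named only where the two differ by more than 1.0 kcal/mol; the structures of reactants and products were optimised once, in the gas phase, and both media use them; only the medium changes; the reaction energies stay electronic and at B3LYP-D3(BJ)/def2-SVP; one definition serves both members: right-hand side less left-hand side, taken between the separate, relaxed molecules of the two sides.

For the reaction energy in the gas phase the calculation returns -75.8 kcal/mol for the methoxy member and -63.2 kcal/mol for the methylthio member; the two differ by 12.6 kcal/mol, with the methoxy member the lower.

In a conductor-like polarizable continuum model of toluene the methoxy member shows a reaction energy of -75.6 kcal/mol, the methylthio member one of -63.0 kcal/mol, so that the methoxy member lies 12.6 kcal/mol lower.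

On paper, the methylthio member's reaction forwards and the methoxy member's backwards add up to an exchange, whose energy is the methylthio member's reaction energy less the methoxy member's.

On going from the gas phase to the conductor-like model of toluene the reaction energy of the methoxy member shifts by +0.2 kcal/mol, the one of the methylthio member by +0.2 kcal/mol; the difference is +12.6 kcal/mol both times: unchanged to the tenth.

Within the class (333 counted pairs from 229 reactions), the median sizes are 0.6 kcal/mol for the shift of a reaction energy and 0.2 kcal/mol for the change of a difference; in eight pairs out of ten the change stays at 0.5 kcal/mol or less; a lower member is named in the gas phase in 217 pairs; in the conductor-like model of toluene that member stays lower in 207, gives way in none, and the call is too close in 10; that count includes this pair.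

For one more pair from the class, carry the difference in the gas phase over unchanged; eight times out of ten the difference in the conductor-like model of toluene lies within 0.5 kcal/mol of that; the ranking is kept in 207 of 217 ranked pairs; for a single reaction energy the median shift is 0.6 kcal/mol, two times the difference's 0.2 kcal/mol or more; the counts compare one setting with the other and give no verdict on the continuum model.

The rule holds exactly here: the difference is the same to the tenth at both settings; and the methoxy member keeps the lower reaction energy from the gas phase to the conductor-like model of toluene.

How often such an estimate holds was counted on some computed cases of the class; for further cases it may hold less often.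

With the geometries unchanged, a better level, ωB97M-V/def2-TZVP, gives gas-phase reaction energies of -70.8 kcal/mol for the methoxy member and -56.2 kcal/mol for the methylthio member.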